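On seeing `C/[N+:4]([CH2-:3])=[CH:2]/c1ccc(F)cc1.Cl[C:1]#[CH:8]>>C[N:4]1[CH2:3][C:1](Cl)=[CH:8][C@H:2]1c1ccc(F)cc1` the forecaster thought that a strongly electron-rich dipole was meeting a modestly activated alkyne.

The step drawn here, read from left to right, is a 1,3-dipolar cycloaddition of an azomethine ylide to an alkyne. Partner A is `[CH2-:3]/[N+:4](C)=[CH:2]\c1ccc(F)cc1`, which bears C2, C3 and N4, and partner B is `[CH:8]#[C:1]Cl`, which bears C1 and C8.

It helps to read the drawing atom by atom. In partner A, N4 carries a methyl group and stands between C2 and C3. C2 bears the fluorophenyl ring and one hydrogen. C3 is a methylene end with the formal negative charge, and N4 has the formal positive charge. In partner B, C1 bears the chlorine, C8 bears the hydrogen, and a triple bond joins the two. In the product, C2 is bonded to C8 and C3 is bonded to C1. A ring of five atoms closes: N4, C3, C1, C8 and C2. Two bonds form, C2-C8 and C3-C1. C2-N4 drops to a single bond, and C8-C1 is drawn as a double bond on the product side, with the chlorine still on C1.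

From these structures the forecaster reasoned that the lowest unoccupied orbital of the alkyne should be polarised toward C8. It expected C2-C8 to be the more advanced of the two forming bonds. The forecaster reasoned that C3-C1 should trail because the chlorine on C1 would disfavour close approach. The forecaster judged the ylide to be stabilised and the alkyne to be activated by its chlorine, and it reasoned toward a barrier from those two points. The forecaster expected an early saddle point with both forming bonds long.

Now the calculation, one question at a time. On conventions, energies are given in electronic energy at ωB97M-V/def2-TZVP//B3LYP-D3(BJ)/def2-SVP in the gas phase and a barrier is counted from the separated molecules, unless something else is named. The first question is the shape of the path. Along the path the bonds change in one stage. At the saddle point the reacting atoms form a ring of five atoms.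

Next, the frontier orbitals of the two molecules. Partner A has the HOMO of partner A at -4.4 eV at B3LYP-D3(BJ)/def2-SVP and the LUMO of partner A at -1.0 eV at B3LYP-D3(BJ)/def2-SVP. Partner B has the HOMO of partner B at -7.5 eV at B3LYP-D3(BJ)/def2-SVP and the LUMO of partner B at 0.9 eV at B3LYP-D3(BJ)/def2-SVP. The gap from the HOMO of partner A to the LUMO of partner B at B3LYP-D3(BJ)/def2-SVP, 5.4 eV, is smaller than the gap from the HOMO of partner B to the LUMO of partner A at B3LYP-D3(BJ)/def2-SVP, 6.5 eV.

Then the energy of the step. From one side of the reaction to the other the calculation gives a reaction energy of -93.7 kcal/mol at ωB97M-V/def2-TZVP//B3LYP-D3(BJ)/def2-SVP in the gas phase, in electronic energy, between the separate, relaxed molecules of the two sides. The saddle point comes with a barrier of 5.5 kcal/mol at ωB97M-V/def2-TZVP//B3LYP-D3(BJ)/def2-SVP in the gas phase, in electronic energy, above the complex of the two partners. The same saddle point also comes with a barrier of 1.2 kcal/mol at ωB97M-V/def2-TZVP//B3LYP-D3(BJ)/def2-SVP in the gas phase, in electronic energy, above the separated molecules. The blind forecast of 12.0 kcal/mol for the barrier in electronic energy above the separated molecules at ωB97M-V/def2-TZVP//B3LYP-D3(BJ)/def2-SVP in the gas phase was 10.8 kcal/mol too high.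

Now the geometry, one forming bond at a time. The optimised saddle point has C2-C8 measuring 2.63 Å at the transition state. The forecast of 2.25 Å for C2-C8 was 0.38 Å too short. At the chlorine-bearing end the structure has C3-C1 measuring 2.43 Å. The forecast of 2.45 Å for C3-C1 was 0.02 Å too long, which counts as a hit. Set side by side, C2-C8 at the transition state, 2.63 Å, is longer than C3-C1, 2.43 Å. By these lengths, the forecast that C2-C8 would be the more advanced bond does not hold. For reference, the path ends with C2-C8 measuring 1.52 Å at the product end of the path and C3-C1 measuring 1.50 Å.

The motion across the saddle point is worth a note too. The structure has a single imaginary frequency of 317i cm-1. C2-C8 makes up 22% of the stretching of the two forming bonds in the imaginary mode, and C3-C1 makes up 78% of the stretching of the two forming bonds in the imaginary mode.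

Last comes the bonding. For this part, the bond orders are of Wiberg's kind, in the IAO basis and the charges are IAO charges, at B3LYP-D3(BJ)/def2-SVP. The saddle point shows a bond order of 0.16 for C2-C8 at the transition state and a bond order of 0.21 for C3-C1. The bond order of C2-C8 at the transition state, 0.16, and that of C3-C1, 0.21, are about the same. The bonds drawn in partner A and partner B stand at a bond order of 1.30 for C2-N4 at the transition state, a bond order of 1.35 for C3-N4 and a bond order of 2.62 for C8-C1. On the scale of the whole change, C2-C8 has made 15% of its change in bond order, and C3-C1 has made 20% of its change in bond order. On average the two forming bonds stand at 18% of their change in bond order. The blind forecast that the transition state would be early holds: the saddle point is early.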